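From `COC(=O)[C:7](/[CH:4]=[N:3]/c1ccccc1)=[N+:5]=[N-:6]>>COC(=O)[c:7]1[cH:4][n:3](-c2ccccc2)[n:6][n:5]1`, the bond that has to be made is N3-N6, between two atoms that start out apart in an open chain. With the product ring written in alternating double and single bonds, C4-C7 rises to a double bond, and N3-C4 and N5-C7 each drop to a single bond. The step drawn here, read from left to right, is a ring closure of an alpha-diazoimine to a 1,2,3-triazole.

As a synthetic chemist, I start with what is on the page. One molecule goes in and one comes out, with the same atoms on both sides, and no reagent or leaving fragment is drawn. C7 carries three things: the methyl ester, the diazo group through N5, and C4. C4 is a carbon with one hydrogen, and it is double-bonded to N3, the imine nitrogen, which carries the phenyl group. The diazo group is drawn with a formal plus charge on N5 and a formal minus charge on N6, the end atom, which has nothing beyond N5 attached to it. Counting along the chain from N3 gives C4, C7, N5 and N6, five atoms in a row, so joining the two ends makes a five-membered ring. That ring, with three nitrogens and two carbons, is what is new in the triazole, and N3 now bears N6 as its third neighbour while both formal charges have gone.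

The geometries come from B3LYP-D3(BJ)/def2-SVP; the barriers, electronic energies in the gas phase, count from the reactant at its lowest located minimum. Between M06-2X/def2-TZVP and ωB97M-V/def2-TZVP this step's barrier moves by -2.3 kcal/mol: from 12.0 kcal/mol to 9.7 kcal/mol. In its class, 80 steps computed alike, the same change comes to -2.4 kcal/mol in the median and to between -3.0 kcal/mol and -1.9 kcal/mol in eight of ten: this step lies inside that span. For a next step of this class computed alike, add the class's median to its barrier at M06-2X/def2-TZVP and allow 0.6 kcal/mol either way for the barrier at ωB97M-V/def2-TZVP: of the steps counted, eight of ten or more bear that out. Taken as it is, this step's barrier at M06-2X/def2-TZVP misses the one at ωB97M-V/def2-TZVP by 2.3 kcal/mol; once the median is added the distance is 0.1 kcal/mol (the sum: 9.6 kcal/mol): within the allowance. This step is itself among the 80 steps counted.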